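How far along its path does the saddle point of this step lie, and where does that place it among steps of its kind?

Let us begin at the reactant end of the path, before any bond has started to change, and take the structures one at a time. The step as drawn is `CCC[C:1]#[N+:4][S-:5].c1csc([C:6]#[CH:9])c1>>CCC[c:1]1[n:4][s:5][c:6](-c2cccs2)[cH:9]1`. As drawn, from left to right, this step is a 1,3-dipolar cycloaddition of a nitrile sulfide to an alkyne.

The nitrile sulfide is `CCC[C:1]#[N+:4][S-:5]`. Read it from the left: a propyl group of three carbons ends on C1, C1 is joined to N4 by a triple bond, and N4 is joined to S5 by a single bond. N4 carries the formal positive charge and S5 the formal negative charge. The two ends that react are C1 and S5, and N4 stands between them.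

The alkyne is `c1csc([C:6]#[CH:9])c1`. Its triple bond joins C6 to C9. C9 is the terminal carbon and bears one hydrogen. C6 bears a thiophene ring, attached through the ring carbon next to the ring sulfur. That ring sulfur is a different atom from S5, and the thiophene ring comes through the step as drawn with its bonds unchanged.

At the reacting atoms, then, the groups are these: the propyl group on C1, one hydrogen on C9, the thiophene ring on C6, and on S5 nothing beyond its bond to N4.

The product is `CCC[c:1]1[n:4][s:5][c:6](-c2cccs2)[cH:9]1`. It holds a new five-membered ring, an isothiazole, joined to the thiophene ring by a single bond. Two bonds form. C1-C9 joins the carbon with the propyl group to the carbon with the hydrogen, and S5-C6 joins the terminal sulfur to the carbon with the thiophene ring. No bond breaks. C1-N4 and C9-C6, both drawn as triple bonds in the reactants, stand as ring bonds in the product. The new ring runs from C1 to N4, on to S5, on to C6, on to C9 and back to C1. The propyl group stays on C1 beside N4, the thiophene ring stays on C6 beside S5, and C9 with its hydrogen links C1 and C6.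

Counted from the complex of the two partners, the energies are electronic, at B3LYP-D3(BJ)/def2-SVP in the gas phase; how far a bond has come is measured by the share made of its change in Wiberg bond order from end to end of the path. This step's barrier is 15.9 kcal/mol and its reaction energy -70.8 kcal/mol. The saddle point has C1-C9 at 2.25 Å (bond order 0.24) and S5-C6 at 2.92 Å (bond order 0.17). The 205 steps of its class, computed alike, have a median of 18% for how far the two forming bonds have come at the saddle point, and eight of ten lie between 16% and 20%; here it is 17% on the mean: this step lies at the lower edge of that span, within a point of its end. Up to a reaction energy of -75.4 kcal/mol, their median, these steps make up the more downhill half, with saddle points at a median of 17%; the other half at 19%: in this class the bonds have come less far at the saddle points of the more downhill steps; this step is of the less downhill half. Taken class by class, 87 classes computed alike: the classes' saddle points lie at a median of 27% in the third with the most downhill median reaction energies (-107.9 kcal/mol to -31.5 kcal/mol), 39% in the middle third, 51% in the third at the uphill end (-9.5 kcal/mol to +39.7 kcal/mol); this step's class, at -75.4 kcal/mol, belongs to the first third; for related steps textbooks know this direction, the more downhill the earlier the saddle point, as the Hammond postulate. A next step of this step's class has 2 points to allow for around the class's median: eight of ten or more of its steps keep within that; less far the more downhill that next step is.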